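On a drawing like this, I begin with what hangs on the carbons that react: `CC(C)[CH2:8][C:2]1([N+:4](=[O:6])[O-:1])CCCC1>>CC(C)[CH:8]=[C:2]1CCCC1.[N:4](=[O:6])[OH:1]`. C2 belongs to a five-membered carbon ring and carries the nitro group through N4, with O1 and O6 on that nitrogen. Right next to it sits C8, a methylene carbon bearing an isopropyl group, and H8 is one of its two hydrogens. Reading across the arrow, H8-C8 breaks, H8-O1 forms and C2-N4 breaks. C8-C2 rises to a double bond, and the ring stays intact in the alkene on the right.

The step drawn here, read from left to right, is a five-centre loss of nitrous acid from a nitroalkane.

The saddle point and the minima on both sides were optimised at B3LYP-D3(BJ)/def2-SVP, and every other level here is a single point on those geometries. For anyone planning around this step, two questions are open. How high is the barrier, and how far does that number differ from level to level?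

To keep the bookkeeping straight, unless something else is named, barriers are counted from the reactant at its lowest located minimum and given in electronic energy, in the gas phase, at B3LYP-D3(BJ)/def2-SVP. The calculation places the step at a 41.3 kcal/mol barrier above the reactant at its lowest located minimum, in electronic energy at B3LYP-D3(BJ)/def2-SVP in the gas phase. Next comes a 41.3 kcal/mol barrier above the reactant at its lowest located minimum, in electronic energy at B3LYP/6-31G(d)//B3LYP-D3(BJ)/def2-SVP in the gas phase. Keeping the functional of the optimisation and changing the basis set, we get a 38.4 kcal/mol barrier above the reactant at its lowest located minimum, in electronic energy at B3LYP-D3(BJ)/def2-TZVP//B3LYP-D3(BJ)/def2-SVP in the gas phase. A different functional on that same basis set gives a 46.7 kcal/mol barrier above the reactant at its lowest located minimum, in electronic energy at M06-2X/def2-TZVP//B3LYP-D3(BJ)/def2-SVP in the gas phase.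

What about the balance between the two sides of the step? The starting figure is a 27.2 kcal/mol reaction energy between the separate, relaxed molecules of the two sides, in electronic energy at B3LYP-D3(BJ)/def2-SVP in the gas phase. Next comes a 19.3 kcal/mol reaction energy between the separate, relaxed molecules of the two sides, in electronic energy at B3LYP/6-31G(d)//B3LYP-D3(BJ)/def2-SVP in the gas phase. The sequence continues with a 19.7 kcal/mol reaction energy between the separate, relaxed molecules of the two sides, in electronic energy at B3LYP-D3(BJ)/def2-TZVP//B3LYP-D3(BJ)/def2-SVP in the gas phase. It closes with a 22.6 kcal/mol reaction energy between the separate, relaxed molecules of the two sides, in electronic energy at M06-2X/def2-TZVP//B3LYP-D3(BJ)/def2-SVP in the gas phase.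

Now back to the barrier, with each level set against the level of the geometry, in the same sequence. Going from B3LYP-D3(BJ)/def2-SVP to B3LYP/6-31G(d)//B3LYP-D3(BJ)/def2-SVP, in electronic energy in the gas phase, moves the barrier, counted from the reactant at its lowest located minimum, by 0.0 kcal/mol: the two values count as about the same. Going from B3LYP-D3(BJ)/def2-SVP to B3LYP-D3(BJ)/def2-TZVP//B3LYP-D3(BJ)/def2-SVP, in electronic energy in the gas phase, lowers the barrier, counted from the reactant at its lowest located minimum, by 2.9 kcal/mol. Going from B3LYP-D3(BJ)/def2-SVP to M06-2X/def2-TZVP//B3LYP-D3(BJ)/def2-SVP, in electronic energy in the gas phase, raises the barrier, counted from the reactant at its lowest located minimum, by 5.4 kcal/mol.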